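`FC(F)[CH2:8][OH:5].N#CC[N:1]=[CH2:7]`

Let me read the drawing first. C8 carries a difluoromethyl group, the oxygen O5 and the hydrogen H8. O5 carries the hydrogen H5. N1 carries a cyanomethyl group and is double-bonded to the methylene end C7.

The step as drawn is `FC(F)[CH2:8][OH:5].N#CC[N:1]=[CH2:7]>>FC(F)[CH:8]=[O:5].N#CC[NH:1][CH3:7]`. As drawn, from left to right, this step is an uncatalysed transfer of two hydrogens from an alcohol to an imine.

I list what changes. H8-C8 breaks. O5-H5 breaks. H8-C7 forms. H5-N1 forms. C8-O5 rises to a double bond and C7-N1 drops to a single bond. So H8 must go from C8 to C7, and H5 must go from O5 to N1.

What should the groups do? The forecaster reasoned that the difluoromethyl group would make C8 a poorer hydride donor. The forecaster reasoned that the cyanomethyl group would make N1 a weaker base. It expected both effects to raise the barrier above that of a plain alcohol and a plain imine. The forecaster reasoned that H5 should cross with less trouble than H8 and that H8 would trail it through a single transition state in two stages. The forecaster argued that O5-H5 and H5-N1 would change together as one motion. The forecaster judged the transfer of H8 to be the demanding event and expected a central transition state.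

Now I turn to the calculation. Energies are given in electronic energy at B3LYP-D3(BJ)/def2-SVP in the gas phase and a barrier is counted from the complex of the two partners, unless something else is named. The charges are IAO charges and the bond orders are of Wiberg's kind, in the IAO basis.

Where does the transition state lie? The transition state lies at 41% of the stretch of the path in which the bonds change.

I look at H5 between O5 and N1, and at H8 between C8 and C7: 41% into the stretch of the path in which the bonds change, the electronic energy at B3LYP-D3(BJ)/def2-SVP in the gas phase stands at 30.7 kcal/mol above the complex of the two partners; H8-C7 is 1.51 Å long (bond order 0.34), H5-N1 is 1.15 Å long (0.59), H8-C8 is 1.28 Å long (0.58), O5-H5 is 1.36 Å long (0.30).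

I commit to the height next. One value is a barrier of 38.0 kcal/mol at ωB97M-V/def2-TZVP//B3LYP-D3(BJ)/def2-SVP in the gas phase, in electronic energy, above the complex of the two partners. The other is a barrier of 30.7 kcal/mol at B3LYP-D3(BJ)/def2-SVP in the gas phase, in electronic energy, above the complex of the two partners. The blind forecast of 33.0 kcal/mol for the barrier in electronic energy above the complex of the two partners at B3LYP-D3(BJ)/def2-SVP in the gas phase lies 2.3 kcal/mol over the calculated value.

How far have the four bonds come at this saddle point? The blind forecast that the transition state would be central holds: early or late is judged here by the bond orders: on average the four forming and breaking bonds have come 50% of their way at the transition state (early under 40%, late over 60%), which makes it central; the place on the way, in per cent of the stretch, is a second measure.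

Do the bonds change together or one after the other? The blind forecast that the path would run in two stages does not hold: along the path the bonds change in one stage.

The pair O5-H5 and H5-N1: the forecast that the two bonds would change together along the path is left without a verdict here. O5-H5 has made half of its change by 35% of the stretch of the path in which the bonds change, and H5-N1 has made half of its change by 35% of that stretch. I take H8 next. H8-C8 has made half of its change by 48% of that stretch, and H8-C7 has made half of its change by 49% of that stretch.

I move on to the former H8 on C7 and the former H5 on N1: 93% into the stretch of the path in which the bonds change, the electronic energy at B3LYP-D3(BJ)/def2-SVP in the gas phase stands at 11.0 kcal/mol above the complex of the two partners; H8-C7 is 1.12 Å long (bond order 0.86), H5-N1 is 1.02 Å long (0.85), H8-C8 is 1.88 Å long (0.07), O5-H5 is 1.81 Å long (0.05).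

The point at 93% of that stretch is not the path's end: its energy stands 9.8 kcal/mol above the minimum at the product end of the path. Last comes a 1.2 kcal/mol reaction energy at B3LYP-D3(BJ)/def2-SVP in the gas phase, in electronic energy, between the minima at the two ends of the path.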